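The bonds to be made and broken can be read from the reaction as drawn, `c1ccc([C:8](/[CH:3]=[CH:9]\[CH:2]=[CH2:5])=[CH2:7])nc1>>c1ccc([C:8]2=[CH:3][CH:9]=[CH:2][CH2:5][CH2:7]2)nc1`. One bond has to be made, C5-C7, and it joins the two methylene ends of an open chain of six carbons. No bond breaks outright: the chain runs C7, C8, C3, C9, C2, C5 in the reactant, all six atoms stay linked in that sequence in the product, and the new bond closes them into a six-membered ring. The remaining changes are changes of bond order, and the drawn structures show each of them. The chain as drawn has three double bonds, C8-C7, C9-C3 and C5-C2, separated by the single bonds C3-C8 and C2-C9. In the ring, C8-C7, C9-C3 and C5-C2 each drop to a single bond, while C3-C8 and C2-C9 each rise to a double bond. Three double bonds in the reactant thus give way to two double bonds and one new single bond in the product, and each of the six bonds of the product ring is among those that change. The C9-C3 double bond of the reactant is drawn with C8 and C2 on the same side. The one substituent is the pyridine ring, attached through the carbon next to its nitrogen. It stands on C8 in both structures, and in the product C8 is one end of the C3-C8 double bond. C5 and C7 are the two methylene carbons of the ring, bonded to each other. None of the pyridine atoms is labelled, and the bonds of that ring stay as drawn. How high is the path from the open chain to the ring?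

No structure was relaxed in a solvent: each number there rests on single points at the gas-phase geometries and is set against the gas phase; energies are electronic, at B3LYP-D3(BJ)/def2-SVP, the barrier counted from the minimum at the reactant end of the path; 0.5 kcal/mol or less counts as about the same. For the closure of the C5-C7 bond the calculation finds a barrier of 17.9 kcal/mol in the gas phase. The conductor-like model lowers the barrier by 0.5 kcal/mol in acetonitrile and lowers it by 0.2 kcal/mol in toluene: both count as about the same as in the gas phase. SMD lowers the barrier by 1.1 kcal/mol in acetonitrile and lowers it by 0.7 kcal/mol in toluene. The two continuum models part most for acetonitrile: SMD gives a barrier 0.6 kcal/mol lower than the conductor-like model. The charges are IAO charges. The labelled atoms are the six chain carbons C7, C8, C3, C9, C2 and C5, which become the six carbons of the new ring, and at them C5-C7 forms, C8-C7, C9-C3 and C5-C2 drop to a single bond, and C3-C8 and C2-C9 rise to a double bond. Signs aside, the labelled atoms bear about as much charge at the transition state as at the reactant end of the path. Of every 100 steps computed alike whose labelled atoms bear about as much charge, signs aside, at the transition state, acetonitrile in the conductor-like model lowers the barrier in 48, leaves it about the same in 35 and raises it in 17: this step is one of the 35 with about the same barrier; in SMD acetonitrile lowers this step's barrier.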